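A: On seeing the structures the forecaster thought of a four-centre exchange of sigma bonds, which it reasoned would be electronically unfavourable. It expected a four-membered transition state of that kind to push the barrier up.

B: Give me the structures before we go on.

A: The reaction is `C[C:8](C)([CH:7]=O)[CH:9](N)[NH2:3]>>C[C:8](C)=[CH:9]N.O=[CH:7][NH2:3]`. In the reactant `C[C:8](C)([CH:7]=O)[CH:9](N)[NH2:3]`, C8 carries two methyl groups and the formyl carbon C7, and its neighbour C9 bears two amino groups, one of them N3. N3-C7 forms, C8-C7 breaks and C9-N3 breaks. C8-C9 rises to a double bond. The products are `C[C:8](C)=[CH:9]N` and `[NH2:3][CH:7]=O`. The reacting atoms C7, C8, C9 and N3 form a ring of four atoms at the transition state.

B: What did the forecaster think would bring the barrier down again?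

A: Three things. The forecaster reasoned that C7 as a carbonyl carbon would be a good electrophile for the lone pair on N3. It reasoned that the amino group remaining on C9 could stabilise cationic character developing at that carbon. The two methyl groups on C8 were expected to stabilise the emerging double bond. The forecaster concluded that these features would lower the barrier of a four-centre exchange without making it an easy one.

B: And the geometry?

A: The forecaster pictured N3 attacking C7 without needing release from C9, so it expected N3-C7 to be largely formed at the saddle point. C8-C7 was expected to be only moderately stretched beyond a normal single bond. The forecaster judged that advanced bond formation and partial carbon-carbon breaking would balance into a central transition state.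

B: That is the forecast in full. The RGD1 data set gives the saddle point and the energies: electronic energies at B3LYP-D3/TZVP in the gas phase, each side as the set optimised it, each molecule on its own. Ours, on the set's geometries, are the bond orders (Wiberg, IAO basis) and the IAO charges, at B3LYP-D3(BJ)/def2-SVP. The set assigned the saddle point to this reaction with a trained classifier, and it reports no path followed from it at a DFT level. Take the new bond to begin with.

A: The optimised saddle point has N3-C7 at 1.59 Å at the transition state. The forecast of 1.60 Å for N3-C7 was 0.01 Å too long, which counts as a hit.

B: And the carbon-carbon bond that is given up?

A: The same structure shows C8-C7 at 1.65 Å. On that length, the forecast of 1.90 Å for C8-C7 was 0.25 Å too long.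

B: What about the third changing bond of the ring?

A: The geometry puts C9-N3 at 2.05 Å.

B: Lengths are one measure. How far has each bond come in bond order?

A: In shares of the change between reactant and product: N3-C7 stands at 61% of its change in bond order, and C9-N3 stands at 60% of its change in bond order. C8-C7 stands at 20% of its change in bond order.

B: And the bond orders themselves?

A: The bond order of C8-C7 at the transition state, 0.77, is larger than that of C9-N3, 0.40. The remaining side of the ring carries a C8-C9 bond order of 1.04 at the transition state.

B: What does that come to over the bonds that form and break?

A: The three forming and breaking bonds have made 47% of their change in bond order on average. As to where the saddle point lies, the blind forecast that the transition state would be central holds: the saddle point is central.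

B: Now the energies. How high is it from either side?

A: The back reaction meets a reverse barrier of 42.0 kcal/mol above the separate products. The balance between the two sides is a reaction energy that comes to -0.8 kcal/mol. In the forward direction the climb comes out as a barrier of 41.3 kcal/mol above the reactant. The blind forecast of 55.0 kcal/mol for the barrier was 13.7 kcal/mol too high.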